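The diene `[CH2:5]=[CH:1]/[CH:6]=[CH:3]/OC` carries a methoxy group on C3, one terminus of the chain C3, C6, C1, C5, and its other terminus, C5, is an unsubstituted methylene end. The dienophile `C=CC(=O)[CH:9]=[CH2:2]` is a ketone with two vinyl groups on its carbonyl carbon. In the vinyl group that reacts, C9 is bonded to the carbonyl carbon and C2 is the methylene end. The second vinyl group appears unchanged in every product.

Each end of the diene must bond to one end of the reacting vinyl group, and two bonds form. In every case C1-C6 rises to a double bond, while C5-C1, C6-C3 and C9-C2 drop to single bonds. At the transition state the reacting atoms form a ring of six atoms, and in all four transition states the carbonyl group is s-cis to the reacting C9-C2 double bond. The fork lies in which ends meet. In the meta pairing C5-C9 and C3-C2 form, as in `CO/[CH:3]=[CH:6]/[CH:1]=[CH2:5].C=CC(=O)[CH:9]=[CH2:2]>>C=CC(=O)[C@H:9]1[CH2:5][CH:1]=[CH:6][C@@H:3](OC)[CH2:2]1`, and C2 then stands between C3 and C9 in the new ring. In the ortho pairing C5-C2 and C3-C9 form, and the methoxy-bearing C3 is bonded directly to C9. Each pairing has an endo and an exo form. The endo meta path ends at `C=CC(=O)[C@H]1CC=C[C@@H](OC)C1`, the exo ortho path at `C=CC(=O)[C@@H]1CCC=C[C@H]1OC`, the exo meta path at `C=CC(=O)[C@@H]1CC=C[C@@H](OC)C1` and the endo ortho path at `C=CC(=O)[C@@H]1CCC=C[C@@H]1OC`.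

The forecaster reasoned that the methoxy group on C3 would push electron density onto C5. It reasoned that the carbonyl group would make C2 the most electron-poor site. The forecaster judged that C5 with C2 and C3 with C9 would be the best matched pairing. The meta pairing was expected to leave the developing charge poorly stabilized and to raise the barrier. The forecaster reasoned that the endo approach would lower the barrier by a smaller amount than the choice of pairing. The forecaster expected that both ortho paths would lie below both meta paths and that endo would come before exo within each pair.

Energies are given in electronic energy at ωB97M-V/def2-TZVP//B3LYP-D3(BJ)/def2-SVP in the gas phase, unless something else is named, and a barrier is counted from the separated molecules. The blind forecast that the barriers would rise in the order the endo ortho path, the exo ortho path, the endo meta path and the exo meta path holds as far as the calculation tells them apart: in rising order of the barrier in electronic energy above the separated molecules at ωB97M-V/def2-TZVP//B3LYP-D3(BJ)/def2-SVP in the gas phase: the endo ortho path, 12.7 kcal/mol; the exo ortho path, 14.3 kcal/mol; the endo meta path, 16.5 kcal/mol, and the exo meta path, 16.7 kcal/mol, about the same. Across the four paths the calculation has a range of 4.0 kcal/mol between the lowest and the highest value of the barrier in electronic energy above the separated molecules at ωB97M-V/def2-TZVP//B3LYP-D3(BJ)/def2-SVP in the gas phase in the series. Between the two ortho paths, the endo ortho path is favoured over the exo ortho path, of the paths computed, and the barrier in electronic energy above the separated molecules at ωB97M-V/def2-TZVP//B3LYP-D3(BJ)/def2-SVP in the gas phase of the exo ortho path lies 1.6 kcal/mol above that of the endo ortho path. On the product side, in rising order of the reaction energy in electronic energy between the separate, relaxed molecules of the two sides at ωB97M-V/def2-TZVP//B3LYP-D3(BJ)/def2-SVP in the gas phase: the exo meta path, -43.2 kcal/mol; the exo ortho path, -42.0 kcal/mol, and the endo meta path, -41.6 kcal/mol, and the endo ortho path, -41.6 kcal/mol, about the same.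

What do the four transition states look like? Bond orders are Wiberg bond orders in the IAO basis and charges are IAO charges, at B3LYP-D3(BJ)/def2-SVP. The transition state is early in all four paths. The two forming bonds have made 31% of their change in bond order on average at the transition state of the endo ortho path, and the two forming bonds have made 33% of their change in bond order on average at the transition state of the exo ortho path. For the meta pairing, the two forming bonds have made 38% of their change in bond order on average at the transition state of the endo meta path, and the two forming bonds have made 37% of their change in bond order on average at the transition state of the exo meta path. How evenly do the two forming bonds share that change? In rising order of the synchronicity at the transition state: the endo ortho path, 0.43; the exo ortho path, 0.51; the exo meta path, 0.80, and the endo meta path, 0.83, about the same. For the ortho pairing, C5-C2 is further along than C3-C9 at the transition state of the endo ortho path, and at the transition state of the exo ortho path, C3-C9 is less advanced than C5-C2.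

Charges on the two dienophile carbons come next. The optimised structures show C2 with a charge of -0.22 e at the transition state of the endo ortho path and C9 with a charge of -0.23 e. The same atoms appear as C2 with a charge of -0.22 e at the transition state of the exo ortho path and C9 with a charge of -0.23 e. The meta pairing has C2 with a charge of -0.27 e at the transition state of the endo meta path and C9 with a charge of -0.18 e. Beside them stand C2 with a charge of -0.26 e at the transition state of the exo meta path and C9 with a charge of -0.19 e.

A second set of barriers remains. The calculation has a barrier of 5.2 kcal/mol in electronic energy above the separated molecules at B3LYP-D3(BJ)/def2-SVP in the gas phase on the endo ortho path. Next comes a barrier of 6.6 kcal/mol in electronic energy above the separated molecules at B3LYP-D3(BJ)/def2-SVP in the gas phase on the exo ortho path. The meta pairing shows a barrier of 10.5 kcal/mol in electronic energy above the separated molecules at B3LYP-D3(BJ)/def2-SVP in the gas phase on the endo meta path. Beside it stands a barrier of 10.6 kcal/mol in electronic energy above the separated molecules at B3LYP-D3(BJ)/def2-SVP in the gas phase on the exo meta path.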